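The bonds at stake in `c12c(cccc1)C(=O)CC[C@@H]2[N:5](C)Cc1ccccc1.[CH3:1][Cl:3]>>c1(C[N+:5](C)([CH3:1])[C@H]2CCC(c3c2cccc3)=O)ccccc1.[Cl-:3]` are N5-C1, which forms, and C1-Cl3, which breaks. The substrate has a six-membered ring that carries a ketone and is fused to a benzene ring. Its nitrogen, N5, bears a carbon of that ring, a methyl group and a benzyl group. In the chloromethane, C1 is the carbon and Cl3 the chlorine. In the product, N5 bears four carbon groups and a formal positive charge, and Cl3 stands alone as chloride.

In kind, the step is a halide displacement at carbon by a tertiary amine.

Before I plan anything around a barrier, I want to know what I am being handed. How high is the barrier of this step? In which kind of energy is that number told, and from which zero?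

For a first number, the measure is gas-phase electronic energy, from the separate molecules, save where noted. Both geometries and energies were computed with OrbMol v2, a neural network potential. The step comes out with a 29.2 kcal/mol barrier, in electronic energy, above the isolated molecules. One initial conformer lies behind the barrier.

What happens to that number once vibrations are brought in, all the way up to free energy? The low modes need a word here: the entropy of each vibration is placed between that of a harmonic oscillator and that of a free rotor, the softer the vibration the closer to the rotor, while zero-point energy and enthalpy stay harmonic. In free energy this step carries a 43.0 kcal/mol barrier, in free energy (298 K and 1 atm, Grimme's treatment of low modes), above the separate molecules. Free energy in place of electronic energy raises the barrier from the separated molecules by 13.8 kcal/mol.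

With two partners there is a further question: are they counted apart, or as the pair they form, and how far apart do those two zeros lie? The second count comes to a 32.0 kcal/mol barrier, in electronic energy, above the partners' complex. Counting from the two partners' complex instead of the separate molecules puts 2.8 kcal/mol on the electronic barrier. In free energy the second count comes to a 35.0 kcal/mol barrier, in free energy, above the partners' complex. The potential was fitted to ωB97M-V/def2-TZVPD.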